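Which bonds change in the step `CC(C)/[CH:4]=[S+:8]/[O-:2].CC(C)O[CH:1]=[CH2:6]>>CC(C)O[C@H:1]1[C@@H:4](C(C)C)[S:8][O:2][CH2:6]1`, and how high is its barrier?

The ring of atoms in which the bonds change has five members at the saddle point, C4, S8, O2, C6 and C1, and the transition state is endo.

To see where that ring comes from, take the partners one at a time. In `CC(C)/[CH:4]=[S+:8]/[O-:2]`, C4 carries one hydrogen and an isopropyl group and stands doubly bonded to S8. S8 bears a formal positive charge, and O2, singly bonded to S8, bears a formal negative charge. That makes an open chain of three atoms whose ends are C4 and O2. In `CC(C)O[CH:1]=[CH2:6]`, C1 and C6 are joined by a double bond. C1 carries one hydrogen and, through its oxygen, the isopropoxy group, and C6 is a methylene end. This unit of two carbons has two ends as well.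

The product `CC(C)O[C@H:1]1[C@@H:4](C(C)C)[S:8][O:2][CH2:6]1` tells which end meets which: C4 is bonded to C1, and O2 is bonded to C6. The carbon with the isopropyl group thus stands beside the carbon with the isopropoxy group. The drawn ring is saturated and has five atoms: three carbons, one sulfur and one oxygen. The formal charges on S8 and O2 are gone, and S8 now has C4 and O2 as its neighbours. C1 and C4 each carry a defined configuration as drawn.

What remains is the height of the barrier.

Energies are electronic, at B3LYP-D3(BJ)/def2-SVP; the barrier is counted from the complex of the two partners; each number in a solvent rests on single points at the gas-phase geometries and is set against the gas phase; 0.5 kcal/mol or less counts as about the same.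

The calculation finds for this step a barrier of 20.0 kcal/mol in the gas phase.

In acetonitrile the conductor-like model raises the barrier by 1.9 kcal/mol and SMD raises it by 1.3 kcal/mol.

In toluene the conductor-like model raises the barrier by 1.0 kcal/mol and SMD raises it by 0.5 kcal/mol: the second counts as about the same as in the gas phase.

In the conductor-like model the barrier comes out 0.9 kcal/mol higher in acetonitrile than in toluene.

Charges are IAO charges.

The labelled atoms are C1 and C6 of the carbon-carbon double bond and C4, S8 and O2 of the other partner; at them C4-C1 forms, O2-C6 forms, C4-S8 drops to a single bond, C1-C6 drops to a single bond, and S8-O2 is drawn single on both sides.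

At the transition state the labelled atoms bear 0.67 e less charge, signs aside, than at the reactant end of the path.

In every 100 steps computed alike whose labelled atoms bear over 0.10 e less charge, signs aside, at the transition state, acetonitrile in the conductor-like model lowers the barrier in 31, raises it in 34 and leaves it about the same in 35: this step belongs to the 34 with the higher barrier; in SMD acetonitrile raises this step's barrier. The def2-SVP basis is too small for the bonds of oxidised sulfur. This step's gas-phase barrier is better taken from ωB97M-V/def2-TZVP, which on the same geometries gives 29.6 kcal/mol.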